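`CC(C)(C)[N:9]=[N+:2]=[N-:1].C[C:6]#[C:5]Br>>CC(C)(C)[n:9]1[n:2][n:1][c:6](C)[c:5]1Br`

`COc1cccc([N:9]=[N+:2]=[N-:1])c1.C[C:6]#[C:5]Br>>COc1cccc(-[n:9]2[n:2][n:1][c:6](C)[c:5]2Br)c1`

As drawn, from left to right, either reaction is a 1,3-dipolar cycloaddition of an azide to an alkyne.

One thing changes between the two drawings: the group on N9, a tert-butyl group in the tert-butyl member and a 3-methoxyphenyl group in the 3-methoxyphenyl member. Everything else in the drawings is common to both. Each azide is a chain of three nitrogens, N9, N2 and N1, with N9 carrying the group, N2 drawn with a positive charge and N1 with a negative one. The partner in both reactions is bromopropyne, a three-carbon alkyne: C5 carries the bromine, C6 carries a methyl group, and a triple bond joins C5 to C6. Two bonds form, N9-C5 and N1-C6, and they close a five-membered ring of N9, N2, N1, C6 and C5. No bond breaks as drawn. The triple bond C5-C6 becomes a ring bond of the product.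

The changed group stands directly on N9, an atom that gains a bond. In the tert-butyl member N9 is joined to a carbon that carries three methyl groups. In the 3-methoxyphenyl member N9 is joined to a carbon of a benzene ring, and the methoxy group stands on that ring with one ring carbon between its own carbon and the carbon bearing N9. Each product is a triazole: N9 carries the changed group, C5 the bromine and C6 the methyl group.

The level and the medium stay the same throughout: B3LYP-D3(BJ)/def2-SVP, in the gas phase; the zero of both barriers is the separated molecules; no structure is optimised anew for the other kind of energy: geometries and harmonic frequencies are those of B3LYP-D3(BJ)/def2-SVP; two barriers that lie 1.0 kcal/mol or less apart count as too close to call; for the free energies every molecule counts as an ideal gas at 1 atm and 298.15 K; two freely moving molecules have become one body at the saddle point, which trades translation and rotation for vibration, and the free energy counts this trade where the electronic energy does not.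

In electronic energy the barrier is 16.3 kcal/mol for the tert-butyl member and 15.4 kcal/mol for the 3-methoxyphenyl member: 0.9 kcal/mol apart, and so too close to call.

In free energy the calculation gives 28.5 kcal/mol for the tert-butyl member and 27.2 kcal/mol for the 3-methoxyphenyl member, a gap of 1.3 kcal/mol with the 3-methoxyphenyl member as the lower.

Going from electronic energy to free energy, the barrier of the tert-butyl member moves by +12.2 kcal/mol, that of the 3-methoxyphenyl member by +11.8 kcal/mol; the gap, the 3-methoxyphenyl member's barrier less the tert-butyl member's, goes from -0.9 kcal/mol to -1.3 kcal/mol: a move of 0.4 kcal/mol.

For the 420 pairs counted in this class, which 327 reactions make up, barriers move by 12.5 kcal/mol in the median, gaps by 0.5 kcal/mol, each taken without its sign; in eight of ten pairs the gap moves by 1.0 kcal/mol at most; where the gap is called in electronic energy, in 226 pairs, the order holds in free energy in 165, turns in 3 and is too close to call in 58; the count takes in this pair too.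

As for a further pair of this class, take the gap in electronic energy as the estimate of the gap in free energy, usually to within 1.0 kcal/mol; against a gap's 0.5 kcal/mol, a barrier's own median move is 12.5 kcal/mol: twice as much or more; these numbers leave aside how near the harmonic treatment comes to the truth.

Worked on this pair: a move of 0.4 kcal/mol, within the allowance of 1.0 kcal/mol; the order of the two is too close to call in electronic energy and called in free energy, with the 3-methoxyphenyl member the lower.

How often such an estimate holds was counted on some computed cases of the class; for further cases it may hold less often.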